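Groups at the reacting atoms, straight from the drawing of `COC(OC)/[CH:4]=[CH:1]/[CH2:6][O:9][C:2](C)=[CH2:7]>>COC(OC)[C@@H:4]([CH2:7][C:2](C)=[O:9])[CH:1]=[CH2:6]`: C4 carries a hydrogen and a carbon with two methoxy groups, C2 carries a methyl group, and C6 and C7 are both methylene ends. The step drawn here, read from left to right, is a Claisen-type [3,3]-sigmatropic rearrangement of an allyl vinyl or allyl aryl ether, sulfide or amine. The reactant is an open-chain ether: O9 joins C2 to C6, C4 and C1 are the two carbons of a trans double bond, and C2 and C7 are those of a second, terminal double bond. The product is a methyl ketone that carries a vinyl group. C7-C4 forms, and O9-C6 breaks. C2-O9 rises to a double bond, C7-C2 drops to a single bond, C6-C1 rises to a double bond, and C1-C4 drops to a single bond. C4 is a stereocentre in the product, drawn with one configuration, and bears C1, C7, a hydrogen and the carbon with the two methoxy groups. At the saddle point the reacting atoms form a ring of six atoms, in the chair shape. Nothing was optimised in a solvent model: the gas-phase geometries are kept, and the energy in such a model is computed on them as they are; the level is B3LYP-D3(BJ)/def2-SVP throughout, and the kind of energy is electronic; as its zero a barrier has the reactant at its lowest located minimum. For this step the calculation gives a barrier of 25.3 kcal/mol in the gas phase and of 24.4 kcal/mol in a conductor-like polarizable continuum model of acetonitrile, and the shift is -0.9 kcal/mol. Looking at all 2,229 counted steps of this class, the shift of the barrier has -1.2 kcal/mol as its median and -2.1 kcal/mol to -0.2 kcal/mol as the span of eight in ten; this step is one of the counted; it lies within that span. Should a further step of the class come up, take 1.2 kcal/mol off the value in the gas phase, and the result estimates that step's barrier in the conductor-like model of acetonitrile; that estimate has a margin of 1.0 kcal/mol, the farthest that the span runs from its median; the margin takes up the spread of the shift: how near a continuum model comes to a real solvent is another matter; at 1.0 kcal/mol the margin is over half of the median's 1.2 kcal/mol: the rule says which way the barrier shifts rather than how far. Worked through for this step, 25.3 kcal/mol less 1.2 kcal/mol equals 24.1 kcal/mol, while the conductor-like model of acetonitrile gives 24.4 kcal/mol, so that 0.3 kcal/mol lies between the two, inside the margin; had nothing been taken off, 0.9 kcal/mol would lie between the two.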